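Two bonds have to form in `C=C[N:8]=[N+:9]=[N-:3].COC(C[C:1]#[CH:5])OC>>C=C[n:8]1[n:9][n:3][c:1](CC(OC)OC)[cH:5]1`: N8-C5 and N3-C1. N8 is the azide nitrogen that carries the vinyl group, and C5 is the alkyne carbon that bears hydrogen. The ring of the product `C=C[n:8]1[cH:5][c:1](CC(OC)OC)[n:3][n:9]1` holds N8, N9, N3, C1 and C5.

What is changed between the two reactions? The azide `C=CN=[N+]=[N-]` is common to both. Its partner is `[CH:5]#[C:1]CC(OC)OC` in the dimethoxymethyl member and `[CH:5]#[C:1]COC(F)(F)F` in the trifluoromethoxy member. In each of these partners C1 carries a methylene, and the varied group stands on that methylene. The group therefore sits not on an atom that gains a bond but on a neighbour of one.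

Three questions are open. Does a group at that distance reach the barrier? Does it touch one forming bond and pass the other by? Do the charges on C1 and C5 respond?

The barrier comes next. Unless something else is named, barriers are counted from the separated molecules and given in electronic energy, in the gas phase, at ωB97M-V/def2-TZVP//B3LYP-D3(BJ)/def2-SVP. In the calculation, from the trifluoromethoxy member to the dimethoxymethyl member the barrier in electronic energy above the separated molecules at ωB97M-V/def2-TZVP//B3LYP-D3(BJ)/def2-SVP in the gas phase goes up by 2.1 kcal/mol, from 18.4 kcal/mol to 20.5 kcal/mol.

How far has each forming bond come at the saddle point? Charges are IAO charges and bond orders are Wiberg bond orders in the IAO basis, at B3LYP-D3(BJ)/def2-SVP. The bond to ask about now is N3-C1, the one that closes on the carbon carrying the methylene, and its partner is N8-C5. At the transition state of the dimethoxymethyl member, N3-C1 and N8-C5 are about equally far along, and N8-C5 and N3-C1 are about equally far along at the transition state of the trifluoromethoxy member. On the position along the path, the transition state is early in both members. The two members are about the same in the mean share of their change in bond order that the two forming bonds have made, the charge on N8, the charge on N3 and the synchronicity, all at the transition state.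

What do the two alkyne carbons carry? At C1, the carbon of N3-C1, the charge on C1 at the transition state of the dimethoxymethyl member, -0.02 e, is more positive than that at the transition state of the trifluoromethoxy member, -0.06 e. At C5, the carbon of N8-C5, the charge on C5 at the transition state of the trifluoromethoxy member, -0.16 e, is more positive than that at the transition state of the dimethoxymethyl member, -0.19 e.

Where does the step end? The reaction energy in electronic energy between the separate, relaxed molecules of the two sides at ωB97M-V/def2-TZVP//B3LYP-D3(BJ)/def2-SVP in the gas phase for the dimethoxymethyl member, -73.4 kcal/mol, is higher than that for the trifluoromethoxy member, -74.7 kcal/mol.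

And the barriers at the level used for the geometries? The barrier in electronic energy above the separated molecules at B3LYP-D3(BJ)/def2-SVP in the gas phase for the trifluoromethoxy member, 12.2 kcal/mol, is lower than that for the dimethoxymethyl member, 14.3 kcal/mol.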